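Which groups sit at the reacting atoms of `C[Si](C)(C)C[N:1]=[N+:8]=[N-:3].C1[CH:6]=[CH:5]1>>C[Si](C)(C)C[N:1]1[N:8]=[N:3][C@H:5]2C[C@@H:6]12`? N1 of the azide `C[Si](C)(C)C[N:1]=[N+:8]=[N-:3]` bears a methylene carbon, and that carbon bears a trimethylsilyl group. N8, the central nitrogen, carries the formal positive charge, and N3, the terminal nitrogen, carries the formal negative charge; neither has a substituent. The alkene `[CH:5]1=[CH:6]C1` is cyclopropene: C5 and C6 are the two ends of its double bond, each carries one hydrogen, and both are bonded to the ring's methylene carbon. As drawn, from left to right, this step is a 1,3-dipolar cycloaddition of an azide to an alkene.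

Which bonds are new in the product `C[Si](C)(C)C[N:1]1[N:8]=[N:3][C@H:5]2C[C@H:6]21`? N1-C6 forms and N3-C5 forms. They close a five-membered ring of N1, N8, N3, C5 and C6, a triazoline ring, which shares C5-C6 with the three-membered carbon ring.

Which drawn bonds are gone? No bond breaks outright. C5-C6 drops to a single bond, and N1-N8 drops to a single bond.

What sits at these atoms in the product? N1 bears the trimethylsilylmethyl group and has single bonds to N8 and C6. The double bond of the new ring lies between N8 and N3, and the product carries no formal charges. C5 and C6 are stereocentres, each with one hydrogen and the methylene carbon of the three-membered ring.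

Each reaction energy is taken between the separate, relaxed molecules of the two sides; both levels are run on one set of geometries, from B3LYP-D3(BJ)/def2-SVP; electronic energies in the gas phase are used throughout. The reaction energy of this step is -50.5 kcal/mol at B3LYP/def2-SVP, -56.0 kcal/mol at B3LYP-D3(BJ)/def2-SVP, a shift of -5.5 kcal/mol. Over 636 counted steps of this class, the same change of level shifts the reaction energy by -7.5 kcal/mol in the median, by -9.2 kcal/mol to -6.0 kcal/mol in eight of ten; this step, one of those counted, lies over that span. As to a further step of the class, take 7.5 kcal/mol off the value at B3LYP/def2-SVP, and the result estimates that step's reaction energy at B3LYP-D3(BJ)/def2-SVP; 1.7 kcal/mol is the margin, as far as that span reaches from the median; that margin is on the change of level alone. Worked on this step, -50.5 kcal/mol less 7.5 kcal/mol makes -58.0 kcal/mol, against -56.0 kcal/mol at B3LYP-D3(BJ)/def2-SVP, 2.0 kcal/mol away, outside the margin.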